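`N#C[C:1]#[N+:4][O-:6].COC(=O)[C:5](Br)=[CH2:7]`

A cyano group sits on C1 of `N#C[C:1]#[N+:4][O-:6]`, and a bromine atom and a methyl ester group sit on C5 of `COC(=O)[C:5](Br)=[CH2:7]`. The product drawn from these two molecules is `COC(=O)[C@:5]1(Br)[C:1](C#N)=[N:4][O:6][CH2:7]1`.

The step drawn here, read from left to right, is a 1,3-dipolar cycloaddition of a nitrile oxide to an alkene.

What is each molecule on the left? The first is an open chain in which C1 is joined to N4 by a triple bond and N4 is joined to O6. N4 carries a formal positive charge and O6 a formal negative charge. The second molecule is an alkene: C5 is joined by a double bond to C7, a methylene end that carries two hydrogens.

What is the molecule on the right? It is a single molecule with no formal charges, and it contains a five-membered ring that holds one oxygen and one nitrogen as neighbours.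

Which bonds are new? Two bonds form. C1-C5 joins the carbon bearing the cyano group to the carbon bearing the bromine and the ester group. O6-C7 joins the oxygen to the methylene end.

Which bonds are gone? No bond is drawn as broken outright. C5-C7 drops to a single bond. C1-N4 is drawn as a triple bond in the reactant and as a double bond in the product.

What does the drawing show at C5? On the product side, C5 is a stereocentre, drawn with one configuration.

The two reaction energies told here are taken between the separate, relaxed molecules of the two sides, as the product side's energy less the reactant side's; the class is one in which two molecules become one; a single level serves throughout, B3LYP-D3(BJ)/def2-SVP in the gas phase, for geometries and harmonic frequencies too; each species counts as an ideal gas at 1 atm, 298.15 K.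

A correction of +14.7 kcal/mol leads from this step's reaction energy of -39.4 kcal/mol in electronic energy to -24.7 kcal/mol in free energy.

+12.6 kcal/mol is the entropy term by itself: two freely moving molecules have become one, which trades translation and rotation for vibration; zero-point energy and thermal enthalpy make up the other +2.1 kcal/mol of the correction.

Over 22,021 computed steps of every class in which two molecules become one (up to 28 non-hydrogen atoms), the correction has a median of +18.1 kcal/mol, and four in five lie between +16.1 kcal/mol and +19.7 kcal/mol; for a step whose class is not counted, that gives: electronic reaction energy plus 18.1 kcal/mol, margin 2.0 kcal/mol. That count is mostly of cycloadditions, though, and a whole class of any kind can lie outside its margin, often at about 15 kcal/mol.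

+17.3 kcal/mol is the median correction of 1,539 counted steps of this one class; four in five of them lie from +15.4 kcal/mol to +18.5 kcal/mol; this step lies under that range.

The reaction energy in free energy of a further step of this class is estimated by its electronic reaction energy plus 17.3 kcal/mol, the margin being 1.9 kcal/mol, that range's farthest reach from its median; it is the correction's spread that the margin measures: how accurate the reaction energy is at this level is another matter.

Worked on this step, the rule by the count of molecules gives -21.3 kcal/mol; computed: -24.7 kcal/mol; 3.4 kcal/mol apart, outside the count's margin of 2.0 kcal/mol.

The class's rule, worked likewise: -39.4 kcal/mol plus 17.3 kcal/mol gives -22.1 kcal/mol, 2.6 kcal/mol from the computed -24.7 kcal/mol, outside the class's margin of 1.9 kcal/mol; the nearer estimate is the class's. This step's electronic reaction energy is better taken from ωB97M-V/def2-TZVP, which on the same geometries gives -47.9 kcal/mol.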